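A: Here is the whole step, drawn from start to end. `[Pd+:5]<-1([CH2:2][CH2:6]c2cc(Cl)cc3c2cc(C(NC[C@H]2[C@H]4C[C@H](C4(C)C)CC2)=O)[nH]3)<-[P:4](C(C)C)(C(C)C)CC[P:3]1(C(C)C)C(C)C>>[PdH+:5]<-1<-2(<-[P:4](C(C)C)(CC[P:3]2(C(C)C)C(C)C)C(C)C)<-[CH2:2]=[CH:6]1c1cc(cc2[nH]c(C(=O)NC[C@H]3[C@H]4C[C@H](C4(C)C)CC3)cc21)Cl`

B: By the drawing, Pd5-H6 forms, and C6-H6 breaks; C6 joins Pd5 as part of the bound alkene.

A: What happens here is the loss of a beta hydrogen from a cationic palladium alkyl to the metal.

B: Where do the structures and the energies we are about to read come from?

A: Coordinates and energies were obtained with OrbMol v2, a neural network potential.

B: Then let us begin with the metal. What sits on it besides the organic chain?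

A: At the start Pd5 holds bis(diisopropylphosphino)ethane. The organic chain runs from C2 on the metal to C6, and C6 carries an indole ring. That indole has chlorine on its benzene ring and a carboxamide on the carbon beside its ring nitrogen. The amide nitrogen leads through a methylene group to a bridged bicycle of a six-membered and a four-membered ring, with a pair of methyl groups on the bridge.

B: Does the complex carry a charge, and does anything balance it?

A: The system is a cation with one charge, computed without a counterion.

B: Where is H6 before it moves?

A: At the start H6 and C6 are held by Pd5 in an agostic contact, which the drawing leaves out.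

B: Which ligand atoms lie across the metal from the moving groups?

A: On Pd5, C2 lies opposite P4 at the start and the former H6 opposite P3 at the end, and no rearranged form was examined.

B: Good. Now the shape at the three points. How far does H6 travel?

A: At the start C6-H6 is 1.21 Å, at the transition state 1.69 Å. Pd5-H6 is 1.59 Å in the transition structure and 1.57 Å at the end.

B: What does C6 do on the metal while H6 moves across?

A: At the start Pd5-C6 is 2.33 Å, at the saddle point 2.30 Å. At the saddle point Pd5-C2 measures 2.16 Å; it is 2.04 Å at the start and 2.28 Å at the end.

B: And the bond between the carbons of the chain?

A: C2-C6 is 1.49 Å at the start, 1.41 Å in the transition state and 1.37 Å at the end.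

B: How do the phosphorus atoms answer?

A: Pd5-P3 is 2.27 Å at the start, 2.34 Å in the transition state and 2.38 Å at the end. Pd5-P4 is 2.35 Å at the start, 2.29 Å in the transition structure and 2.24 Å at the end.

B: Does the hydrogen keep its angle between carbon and metal?

A: The angle C6-H6-Pd5 passes from 89° in the transition state to 71° at the end.

B: Now the energies. At what level do they stand?

A: OrbMol v2 was fitted to ωB97M-V/def2-TZVPD, and a small network trained at this level on like steps corrected its electronic energies.

B: And where do we set the zero?

A: Barriers count from the first minimum, as gas-phase electronic energy.

B: From there the path makes a climb of 4.1 kcal/mol to the saddle point.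

A: The barrier is that of a single initial conformer.

B: Where does the path finish?

A: The second minimum sits 1.7 kcal/mol above the first.

B: How far can we lean on these figures?

A: In one direction, forward or back, the barrier is near the error of the method. Zero-point energy is not part of the electronic energies, and a hydrogen moves in this step.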